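For the step `C/[N:7]=[CH:5]/[C:2](C1CC1)=[CH:4]\[O:9][SiH:6](C)C>>C[N:7](/[CH:5]=[C:2](/C1CC1)[CH:4]=[O:9])[SiH:6](C)C`, which bonds have to be made and broken, and what barrier does it have? The step drawn here, read from left to right, is a 1,5-shift of a silyl group from oxygen to nitrogen. N7-Si6 has to form and O9-Si6 has to break. The reactant `C/[N:7]=[CH:5]/[C:2](=[CH:4]\[O:9][SiH:6](C)C)C1CC1` is a silyl enol ether that carries an imine: its chain runs from N7 through C5, C2 and C4 to O9, and Si6 stands on O9 at the end of that chain. Si6 bears one hydrogen and two methyl groups. N7 bears a methyl group and is double-bonded to C5, which bears one hydrogen. C2 carries the cyclopropyl ring and is double-bonded to C4, which bears one hydrogen and is singly bonded to O9. Along the chain, N7-C5 drops to a single bond, C5-C2 rises to a double bond, C2-C4 drops to a single bond and C4-O9 rises to a double bond. The product `C[N:7](/[CH:5]=[C:2](\[CH:4]=[O:9])C1CC1)[SiH:6](C)C` has Si6 on N7 beside the methyl group, and C4 is now an aldehyde carbon. Measured from the reactant at its lowest located minimum, the two barriers share one level, B3LYP-D3(BJ)/def2-SVP in the gas phase, which also gave geometries and harmonic frequencies; in this class one molecule passes through the saddle point. Vibrations keep half a quantum each even at absolute zero: the zero-point energy; its change on the way to the saddle point goes into the barrier. This step has an electronic barrier of 5.0 kcal/mol; with zero-point energy it stands at 5.5 kcal/mol: a correction of +0.5 kcal/mol. 65 steps counted for the class: a median correction of +0.5 kcal/mol, four in five between +0.3 kcal/mol and +0.8 kcal/mol; this step's correction lies inside that range. Adding 0.5 kcal/mol to the electronic barrier of each of these steps gave the one with zero-point energy to within 0.3 kcal/mol in at least four cases in five: the margin to keep. Here: 5.5 kcal/mol by the sum, 5.5 kcal/mol by the calculation: 0.0 kcal/mol apart, inside the margin.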